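How far have the two new ring bonds come by the time these two molecules reach their saddle point? The step as drawn is `COc1cccc([C:8]#[N+:5][CH2-:2])c1.FC(F)(F)[C:9]#[N:3]>>COc1cccc([C:8]2=[N:5][CH2:2][N:3]=[C:9]2C(F)(F)F)c1`. The step drawn here, read from left to right, is a 1,3-dipolar cycloaddition of a nitrile ylide to a cyano group. Here partner A is `[CH2-:2][N+:5]#[C:8]c1cccc(OC)c1`, which bears C2, N5 and C8, and partner B is `[N:3]#[C:9]C(F)(F)F`, which bears N3 and C9.

The structures fix the bookkeeping. Two bonds form, C8-C9 and C2-N3, and the drawing shows no bond breaking outright. C9-N3 and N5-C8 are each a triple bond on the left of the arrow and a double bond on the right. C8 carries the aryl ring, whose methoxy group stands meta to that attachment point. C9 carries the trifluoromethyl group, and C2 is a methylene end with a formal negative charge, bonded to the formally positive N5. The product holds a five-membered ring with two nitrogen atoms. Several questions are open. What lengths do the forming bonds have at the saddle point, and how much bond order has each acquired? Does the path pause at an intermediate? Which partner gives up charge?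

In this account, the charges are IAO charges and the bond orders are of Wiberg's kind, in the IAO basis, at B3LYP-D3(BJ)/def2-SVP. The optimised saddle point has C8-C9 at 2.26 Å and C2-N3 at 2.58 Å at the transition state. The bond order of C2-N3 at the transition state, 0.15, is smaller than that of C8-C9, 0.26. The neighbouring bonds show a bond order of 2.63 for C9-N3 at the transition state and a bond order of 1.60 for C2-N5. Expressed as progress, C8-C9 has covered 21% of the way to its product bond order, and C2-N3 has covered 12% of the way to its product bond order. On average the two forming bonds stand at 16% of their change in bond order, and this is an early transition state. As for an intermediate, the path runs in two stages through a single transition state, with no minimum between them.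

Now the flow of charge between the partners. Partner A has given up 0.24 e of charge at the transition state, and partner B has taken up 0.24 e of charge at the transition state. At the methylene end, the path starts from C2 with a charge of -0.25 e at the reactant end of the path and reaches C2 with a charge of -0.17 e at the transition state.

How high is the climb to this point? For the energies, the setting, unless another is named: electronic energy, ωB97M-V/def2-TZVP//B3LYP-D3(BJ)/def2-SVP, the gas phase, with a barrier measured from the separated molecules. The calculation gives a -2.5 kcal/mol barrier at ωB97M-V/def2-TZVP//B3LYP-D3(BJ)/def2-SVP in the gas phase, in electronic energy, above the separated molecules. The same saddle point has a 3.3 kcal/mol barrier at ωB97M-V/def2-TZVP//B3LYP-D3(BJ)/def2-SVP in the gas phase, in electronic energy, above the complex of the two partners. The minus sign means that the saddle point lies below the separated molecules, which first bind to a complex 5.8 kcal/mol below them.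

Where does the step end? The path closes the ring with C8-C9 measuring 1.51 Å at the product end of the path and C2-N3 measuring 1.45 Å. The overall balance of the step is a -73.8 kcal/mol reaction energy at ωB97M-V/def2-TZVP//B3LYP-D3(BJ)/def2-SVP in the gas phase, in electronic energy, between the separate, relaxed molecules of the two sides.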